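`[CH:1]#[N+:6][NH-:8].C[C:3](C1CC1)=[CH2:4]`

C3 of the hydrocarbon `C[C:3](C1CC1)=[CH2:4]` carries two groups, a methyl group and a cyclopropyl group, and is joined by a double bond to C4, a methylene end. The cyclopropyl group is attached to C3 through one of its three ring carbons, and none of the bonds of that ring changes in this reaction. C3 carries no hydrogen and C4 carries two, so the two ends of the double bond differ as drawn. The other reactant, `[CH:1]#[N+:6][NH-:8]`, is a chain of three heavy atoms, C1, N6 and N8, with hydrogens as its sole substituents. C1 carries one hydrogen and is joined to N6 by a triple bond. N6 carries no hydrogen and bears a formal positive charge, while N8 carries one hydrogen and bears a formal negative charge, so the molecule is neutral overall.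

The whole change is written `[CH:1]#[N+:6][NH-:8].C[C:3](C1CC1)=[CH2:4]>>C[C@:3]1(C2CC2)[CH:1]=[N:6][NH:8][CH2:4]1`. In this one step, C1-C3 forms and N8-C4 forms, C1-N6 drops to a double bond, and C3-C4 drops to a single bond. The reacting atoms C1, C3, C4, N8 and N6 make up a ring of five atoms at the transition state.

The product is `C[C@:3]1(C2CC2)[CH:1]=[N:6][NH:8][CH2:4]1`, a neutral ring of five atoms that runs C3, C1, N6, N8, C4 and back to C3, with the two nitrogens adjacent. C3 is now a ring carbon that still bears the methyl group and the cyclopropyl group; with its two different ring neighbours it is a stereocentre, drawn here with one configuration. C1 keeps its hydrogen and stands in the ring as the carbon of a carbon-nitrogen double bond to N6. N8 keeps its hydrogen, and C4 is a ring methylene group bonded to it.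

This reaction's class has a card, which rests on 33 reactions of our own computing; each is, as drawn, a 1,3-dipolar cycloaddition of a nitrile imine to an alkene, and has a path that joins its two ends; all of them are computed here along the path that bonds the substituted carbon of the alkene to the carbon end of the dipole, and pair a nitrile imine with a 1,1-disubstituted alkene, allene, a doubly activated cyclic alkene or a doubly activated open-chain alkene. At ωB97M-V/def2-TZVP//B3LYP-D3(BJ)/def2-SVP in the gas phase, all energies are electronic; a barrier counts from the separated molecules. From 3.4 kcal/mol to 11.7 kcal/mol run the middle eight tenths of the card's barriers; the median of all is 7.8 kcal/mol. How far such an estimate carries, the members show: left out in turn and given the median of the others, they are missed by 3.2 kcal/mol on the mean; for 39% of them the estimate lies within two kcal/mol. For this reaction the estimate, the median of the other members, is 7.7 kcal/mol. Computed for this reaction itself, the barrier is 11.0 kcal/mol. Against the card's middle eight tenths this barrier lies inside the span. The estimate is 3.3 kcal/mol too low; this miss is about as large as the card's mean error, 3.2 kcal/mol. At the saddle point, for C1-C3 the card's middle eight tenths run from 2.29 Å to 2.45 Å, the card's estimate is 2.35 Å, the calculated length 2.28 Å; for N8-C4 the card's middle eight tenths run from 2.18 Å to 2.43 Å, the card's estimate is 2.36 Å, the calculated length 2.40 Å. The saddle point is early, judged by how far the bond changes have come.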